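`CC(C)/[CH:4]=[S+:2]/[O-:7].C[C:5]#[C:8]C1OCCO1`

Five atoms make up the ring in which the bonds change: C4, S2 and O7 from one molecule, C5 and C8 from the other. The sulfur-containing molecule, `CC(C)/[CH:4]=[S+:2]/[O-:7]`, is a chain of carbon, sulfur and oxygen. C4 carries a hydrogen and an isopropyl group and is doubly bonded to S2; S2 bears a formal positive charge and is singly bonded to O7, which bears a formal negative charge. As drawn, the isopropyl group stands trans to O7 across the C4-S2 double bond, and the hydrogen on C4 stands cis to it. The other molecule, `C[C:5]#[C:8]C1OCCO1`, has a carbon-carbon triple bond between C5 and C8. C5 carries a methyl group. C8 carries a dioxolane ring, a saturated five-membered ring with two oxygen atoms, joined through the carbon that lies between those two oxygens. Two bonds form in this step: C4-C5 forms at the carbon end of the chain, and O7-C8 forms at its oxygen end. C4-S2 drops to a single bond, and C5-C8 drops to a double bond. No atom leaves either molecule, and the product, `CC(C)[C@@H:4]1[S:2][O:7][C:8](C2OCCO2)=[C:5]1C`, holds every atom of both. It is neutral and contains a five-membered ring of one sulfur, one oxygen and three carbons. Going round this ring, the atoms run C4, S2, O7, C8, C5. C4 is now a saturated ring carbon with its hydrogen and isopropyl group, and it is a stereocentre, drawn as one enantiomer. S2 has C4 and O7 as its two neighbours and carries no further group. C5 keeps its methyl group and C8 its dioxolane ring, and both groups stand on the ring's double bond. For this reaction's class there is a card, counted over 39 reactions that we computed ourselves; as drawn, each is a 1,3-dipolar cycloaddition of a sulfine (a thiocarbonyl oxide) to an alkyne, and each has a path that joins its two ends; all of them pair a thiocarbonyl S-oxide with an internal alkyne, and vary in the group trans to the oxygen on the thiocarbonyl S-oxide's hydrogen-bearing carbon and in the group on the triple bond across from the methyl group; the same holds of this reaction, which is not one of them. At ωB97M-V/def2-TZVP//B3LYP-D3(BJ)/def2-SVP in the gas phase, all energies are electronic; a barrier counts from the separated molecules. Eight of ten barriers of the card lie between 17.9 kcal/mol and 24.1 kcal/mol; the median, 21.2 kcal/mol, is the estimate for this reaction. The card's test on itself: each member is left out in turn and given the median of the others; the mean absolute error is 2.0 kcal/mol, and 49% of the estimates lie within two kcal/mol. For this reaction the calculation gives a barrier of 22.2 kcal/mol. Against the card's middle eight tenths this barrier lies inside the span. The estimate came out 1.0 kcal/mol too low, a miss smaller than the card's mean error of 2.0 kcal/mol. At the saddle point, for C4-C5 eight of ten of the card's reactions have 2.16 Å to 2.31 Å; their median, the estimate, is 2.28 Å, and the calculation gives 2.27 Å, 0.01 Å from it; for O7-C8 eight of ten of the card's reactions have 2.09 Å to 2.28 Å; their median, the estimate, is 2.20 Å, and the calculation gives 2.14 Å, 0.06 Å from it. Which of the two forming bonds is the longer, the estimate has right: C4-C5. Judged by how far the bond changes have come, the transition state is early.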